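The question is how high the barrier of this step stands, and which of several numbers for one saddle point that word means.

In the step `C[C:6](C)=[S+:8][O-:1].C[C:2]#[C:4]C1OCCO1>>C[C:6]1(C)[S:8][O:1][C:4](C2OCCO2)=[C:2]1C`, C6 carries two methyl groups and a double bond to S8, S8 carries O1 with a formal plus on sulfur and a formal minus on oxygen, C2 carries a methyl group, and C4 carries a dioxolane ring. The step drawn here, read from left to right, is a 1,3-dipolar cycloaddition of a sulfine (a thiocarbonyl oxide) to an alkyne. Two bonds form, C6-C2 and O1-C4, and they close a ring of five atoms. C6-S8 drops to a single bond and C2-C4 drops to a double bond.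

The forecaster reasoned that an unactivated dipole was meeting an unactivated disubstituted alkyne. It expected a concerted and moderately asynchronous transition state. The forecaster judged the sulfine to be a soft, polarisable dipole. It assumed that the alkyne was only weakly polarised. The two methyl groups on C6 were expected to add to the barrier. For the energy of the whole step, the forecaster reasoned that two new sigma bonds would replace one carbon-carbon pi bond and the pi system of the sulfine. It concluded that the step would be clearly downhill. It thought that the weak sulfur-oxygen single bond in the new ring would limit the gain.

One convention has to come before any number. Unless something else is named, an energy here is an electronic energy at ωB97M-V/def2-TZVP on geometries from B3LYP-D3(BJ)/def2-SVP in the gas phase, and a barrier is counted from the separated molecules. For the saddle point of this step, the calculation gives a 24.7 kcal/mol barrier in electronic energy above the separated molecules at ωB97M-V/def2-TZVP//B3LYP-D3(BJ)/def2-SVP in the gas phase. The blind forecast of 16.0 kcal/mol for the barrier in electronic energy above the separated molecules at ωB97M-V/def2-TZVP//B3LYP-D3(BJ)/def2-SVP in the gas phase came out 8.7 kcal/mol too low.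

The bare electronic energy is only the starting kind. Zero-point energy brings a 25.9 kcal/mol barrier in electronic energy with zero-point energy above the separated molecules at ωB97M-V/def2-TZVP//B3LYP-D3(BJ)/def2-SVP in the gas phase. Going from electronic energy to electronic energy with zero-point energy at B3LYP-D3(BJ)/def2-SVP in the gas phase raises the barrier, counted from the separated molecules, by 1.2 kcal/mol. The enthalpy of activation is the enthalpy of the saddle point minus that of the separated molecules, with the thermal energy of motion and the pressure-volume term included. Here that quantity is a 25.1 kcal/mol barrier in enthalpy above the separated molecules at ωB97M-V/def2-TZVP//B3LYP-D3(BJ)/def2-SVP in the gas phase. Going from electronic energy to enthalpy at B3LYP-D3(BJ)/def2-SVP in the gas phase moves the barrier, counted from the separated molecules, by 0.4 kcal/mol, which counts as about the same. Free energy then yields a 40.2 kcal/mol barrier in free energy (harmonic, 1 atm) above the separated molecules at ωB97M-V/def2-TZVP//B3LYP-D3(BJ)/def2-SVP in the gas phase. Going from electronic energy to free energy (harmonic, 1 atm) at B3LYP-D3(BJ)/def2-SVP in the gas phase raises the barrier, counted from the separated molecules, by 15.5 kcal/mol. Treating the low modes after Grimme gives a 40.3 kcal/mol barrier in free energy (low modes after Grimme, 1 atm) above the separated molecules at ωB97M-V/def2-TZVP//B3LYP-D3(BJ)/def2-SVP in the gas phase. The standard state comes next, with a 38.3 kcal/mol barrier in free energy (harmonic, 1 M) above the separated molecules at ωB97M-V/def2-TZVP//B3LYP-D3(BJ)/def2-SVP in the gas phase and a 38.4 kcal/mol barrier in free energy (low modes after Grimme, 1 M) above the separated molecules at ωB97M-V/def2-TZVP//B3LYP-D3(BJ)/def2-SVP in the gas phase.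

Now the geometries stay and the method changes. Keeping the structures of the saddle point and of the minima on both sides as B3LYP-D3(BJ)/def2-SVP gave them, the barrier in electronic energy above the separated molecules in the gas phase is 15.0 kcal/mol at B3LYP-D3(BJ)/def2-SVP, 14.5 kcal/mol at B3LYP-D3(BJ)/6-31G(d), 22.4 kcal/mol at ωB97X-D/6-311+G(d,p) and 24.7 kcal/mol at ωB97M-V/def2-TZVP. In electronic energy in the gas phase, the change from B3LYP-D3(BJ)/def2-SVP to B3LYP-D3(BJ)/6-31G(d)//B3LYP-D3(BJ)/def2-SVP moves the barrier, counted from the separated molecules, by 0.5 kcal/mol, which counts as about the same. In electronic energy in the gas phase, the change from B3LYP-D3(BJ)/def2-SVP to ωB97X-D/6-311+G(d,p)//B3LYP-D3(BJ)/def2-SVP raises the barrier, counted from the separated molecules, by 7.4 kcal/mol.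

That leaves the product `CC1=C(C2OCCO2)OSC1(C)C`. The step has a -41.1 kcal/mol reaction energy in electronic energy between the minima at the two ends of the path at ωB97M-V/def2-TZVP//B3LYP-D3(BJ)/def2-SVP in the gas phase. It also has a -48.3 kcal/mol reaction energy in electronic energy between the minima at the two ends of the path at B3LYP-D3(BJ)/def2-SVP in the gas phase. Beside these stands a -47.3 kcal/mol reaction energy in electronic energy between the separate, relaxed molecules of the two sides at ωB97M-V/def2-TZVP//B3LYP-D3(BJ)/def2-SVP in the gas phase. The blind forecast of -34.0 kcal/mol for the reaction energy in electronic energy between the separate, relaxed molecules of the two sides at ωB97M-V/def2-TZVP//B3LYP-D3(BJ)/def2-SVP in the gas phase came out 13.3 kcal/mol too high.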